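At the reactant end of the path there are two molecules, and every bond is as drawn on the left of this scheme: `[CH2:2]=[N+:4]=[N-:9].CC(C)C[CH:5]=[C:3](C)C>>CC(C)C[C@@H:5]1[CH2:2][N:4]=[N:9][C:3]1(C)C`. The step drawn here, read from left to right, is a 1,3-dipolar cycloaddition of a diazo compound to an alkene.

Take the left side atom by atom, the way you would before setting up a reaction. The diazo compound is a chain of three atoms: C2 carries two hydrogens and is double-bonded to N4, N4 has the formal plus charge, and N9 at the far end has the formal minus charge. The alkene has its double bond between C5 and C3. C5 carries one hydrogen and an isobutyl chain; C3 carries two methyl groups and no hydrogen. On the right of the scheme those five atoms, C2, N4, N9, C3 and C5, sit in one ring, with the isobutyl chain still on C5 and both methyl groups still on C3. The formal charges on N4 and N9 are gone on the right.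

Reading across the scheme, two new bonds form: C2-C5 and N9-C3. C2-N4 drops to a single bond, and C5-C3 drops to a single bond. N4-N9 is drawn double on both sides.

Open for now: where the transition state lies, how high it is, and how much of the bond change has happened there. Some bookkeeping comes first: unless something else is named, an energy here is an electronic energy at B3LYP-D3(BJ)/def2-SVP in the gas phase and a barrier is counted from the complex of the two partners. The bond orders are of Wiberg's kind, in the IAO basis and the charges are IAO charges.

Look at C2 and C5, then at N9 and C3. 25% of the way along the stretch of the path in which the bonds change, the electronic energy at B3LYP-D3(BJ)/def2-SVP in the gas phase lies 19.9 kcal/mol above the complex of the two partners; C2-C5 measures 2.39 Å (bond order 0.21), N9-C3 measures 2.39 Å (0.17).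

With C2-C5 and N9-C3 in view, where does the transition state lie? The transition state lies at 35% of the stretch of the path in which the bonds change.

How high is the transition state on the way to C2-C5 and N9-C3? The calculation gives a barrier of 21.3 kcal/mol in electronic energy above the complex of the two partners at B3LYP-D3(BJ)/def2-SVP in the gas phase. Beside it stands a barrier of 23.3 kcal/mol in electronic energy above the complex of the two partners at ωB97M-V/def2-TZVP//B3LYP-D3(BJ)/def2-SVP in the gas phase.

How much of the change in C2-C5 and N9-C3 has happened at the transition state? The two forming bonds have made 32% of their change in bond order at the transition state, on average: by that measure (under 40% early, over 60% late) it is early; where it lies on the way, in per cent of the stretch, is another measure. The path runs in one stage.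

Back to C2-C5 and N9-C3, the two bonds that close the ring. 97% of the way along the stretch of the path in which the bonds change, the electronic energy at B3LYP-D3(BJ)/def2-SVP in the gas phase lies 20.0 kcal/mol below the complex of the two partners; C2-C5 measures 1.58 Å (bond order 0.96), N9-C3 measures 1.69 Å (0.85).

The path goes on beyond the point at 97% of that stretch: the energy there is still 6.9 kcal/mol above the minimum at the product end of the path. Over the whole step, the calculation finds a reaction energy of -26.9 kcal/mol in electronic energy between the minima at the two ends of the path at B3LYP-D3(BJ)/def2-SVP in the gas phase. B3LYP-D3(BJ)/def2-SVP puts this step's reaction energy too high: on the same geometries ωB97M-V/def2-TZVP gives -35.0 kcal/mol.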